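`CC(C)(C)[C+]([CH:8]=[CH2:6])[CH:5]=[CH2:4]>>CC(C)(C)C1=[CH:5][CH2:4][CH2:6][CH+:8]1`

`COc1ccc([C+]([CH:8]=[CH2:6])[CH:5]=[CH2:4])cc1>>COc1ccc(C2=[CH:5][CH2:4][CH2:6][CH+:8]2)cc1`

The two reactions shown share their class: either one, taken from left to right as drawn, is a 4 pi electrocyclic ring closure of a pentadienyl cation.

Both reactions run on the same backbone. On the left-hand side of each stands an open chain of five carbons: a central carbon with the formal positive charge, carrying two vinyl arms, one made of C5 and C4, the other of C8 and C6. The right-hand side of each is a five-membered carbon ring. C6-C4 is the new bond, and it closes that ring. C6-C8 drops to a single bond. C5-C4 drops to a single bond. The central carbon picks up a double bond to C5, and the formal positive charge is drawn on C8. The one thing changed from member to member is the group on the central carbon: the tert-butyl member has a tert-butyl group there, and the 4-methoxyphenyl member has a 4-methoxyphenyl group, attached through the ring carbon opposite the methoxy. On both sides of both reactions the group sits on that central carbon, an atom whose drawn bonds change, next to C5 and C8 and two bonds away from C4 and C6.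

One definition serves both members: right-hand side less left-hand side, taken between the reactant and the product, each at its lowest located minimum; two reaction energies within 1.0 kcal/mol of each other are too close to call; otherwise the more negative one is named as the lower; structures are not part of the comparison: reactants and products are the gas-phase ones in both media; the four reaction energies are electronic energies, computed at B3LYP-D3(BJ)/def2-SVP.

For the reaction energy in the gas phase the calculation returns -19.5 kcal/mol for the tert-butyl member and -2.8 kcal/mol for the 4-methoxyphenyl member: the tert-butyl member is lower in reaction energy by 16.7 kcal/mol.

In a conductor-like polarizable continuum model of acetonitrile the reaction energy of the tert-butyl member is -22.4 kcal/mol and that of the 4-methoxyphenyl member -9.9 kcal/mol: the tert-butyl member is lower in reaction energy by 12.5 kcal/mol.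

The difference, the 4-methoxyphenyl member's reaction energy less the tert-butyl member's, is itself a reaction energy: that of a formal exchange, the 4-methoxyphenyl member's reaction run forwards and the tert-butyl member's run backwards.

Between the gas phase and the conductor-like model of acetonitrile the shifts in reaction energy are -2.9 kcal/mol for the tert-butyl member, -7.1 kcal/mol for the 4-methoxyphenyl member; the difference between the two changes by 4.2 kcal/mol, from +16.7 kcal/mol to +12.5 kcal/mol.

For 46 counted pairs from 33 reactions of the class, a reaction energy shifts by 4.7 kcal/mol in the median, a difference by 2.0 kcal/mol (sizes only); eight in ten differences change by 3.7 kcal/mol at most; ranking is possible in the gas phase for 44 pairs: in the conductor-like model of acetonitrile the ranking comes out the same in 42, opposite in none, too close to call in 2; this pair is one of the pairs counted for the class.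

Looking ahead to the next pair of this class, carry the difference in the gas phase over unchanged; eight times out of ten the difference in the conductor-like model of acetonitrile lies within 3.7 kcal/mol of that; in 42 of the 44 ranked pairs the lower member stays the same; one reaction energy alone shifts by 4.7 kcal/mol in the median, at least double the 2.0 kcal/mol of a difference; the accuracy of the continuum model is not what these counts test.

Carried over unchanged, this pair's difference would be off by 4.2 kcal/mol, outside the 3.7 kcal/mol allowed; the ranking is the same both times: the tert-butyl member lies lower in the gas phase and in the conductor-like model of acetonitrile.

How often such an estimate holds was counted on some computed cases of the class; for further cases it may hold less often.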